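`CO[C:4]1=[C:5](OC(F)(F)F)[C@H:1]2CC[C@@H:7]1[C:6]2=[O:9]`

Methoxy on C4, trifluoromethoxy on C5, and a one-carbon ketone bridge spanning C1 and C7: these are the groups on and next to the reacting atoms in `CO[C:4]1=[C:5](OC(F)(F)F)[C@H:1]2CC[C@@H:7]1[C:6]2=[O:9]>>CO[C:4]1=[CH:7]CC[CH:1]=[C:5]1OC(F)(F)F.[C-:6]#[O+:9]`. As drawn, from left to right, this step is a cheletropic loss of carbon monoxide from a cyclic ketone to a diene.

In the ketone `CO[C:4]1=[C:5](OC(F)(F)F)[C@H:1]2CC[C@@H:7]1[C:6]2=[O:9]`, C4 and C5 are joined by a double bond, and each carries an oxygen substituent and no hydrogen. A methyl group stands on the oxygen at C4, and a trifluoromethyl group on the oxygen at C5, so the two ends of this alkene differ. C5 is bonded to C1, and C4 is bonded to C7. C1 and C7 are the two bridgehead carbons, and each bears one hydrogen. They are linked in three ways: through C5 and C4, through a chain of two methylene carbons, and through the carbonyl carbon C6 alone. C1, C5, C4, C7 and the two methylene carbons make up a six-membered ring, and C6 spans that ring from C1 to C7, with O9 double-bonded to C6.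

Two bonds break: C1-C6 and C7-C6. C6 departs with O9 as carbon monoxide, `[C-:6]#[O+:9]`, in which C6-O9 is drawn as a triple bond. The remaining ring is the diene `CO[C:4]1=[CH:7]CC[CH:1]=[C:5]1OC(F)(F)F`. C1-C5 rises to a double bond, C4-C7 rises to a double bond, and C5-C4 drops to a single bond. C1 and C7 now stand at the ends of the diene, each with its one hydrogen, while C4 and C5 are its inner carbons and keep their oxygen substituents.

Geometries from B3LYP-D3(BJ)/def2-SVP; on them electronic energies in the gas phase, barriers from the reactant at its lowest located minimum. From B3LYP-D3(BJ)/def2-SVP to B3LYP-D3(BJ)/def2-TZVP this step's barrier goes from 36.6 kcal/mol to 33.4 kcal/mol: by -3.2 kcal/mol. The 378 steps of its class computed alike show -3.5 kcal/mol in the median for that change, eight of ten between -4.0 kcal/mol and -2.7 kcal/mol: this step lies inside that span. A next step of this class computed alike: its barrier at B3LYP-D3(BJ)/def2-SVP plus the class's median, give or take 0.8 kcal/mol, is what to expect at B3LYP-D3(BJ)/def2-TZVP: it held in eight of ten or more of these steps. Held against this step: the sum, 33.1 kcal/mol, lies 0.3 kcal/mol from the barrier at B3LYP-D3(BJ)/def2-TZVP, 33.4 kcal/mol: inside the allowance.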